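In the step `COC[C@H:3]1[CH2:9][C@H:7]2[CH:11]=[CH:10][C@@H:4]1[CH:2]=[CH:8]2>>COC[CH:3]=[CH2:9].[cH:7]1[cH:11][cH:10][cH:4][cH:2][cH:8]1`, which bonds change, and how high is the barrier?

The methoxymethyl group sits on C3, and C3 is bonded to the bridgehead C4. C9, its partner in the same two-carbon bridge, is a methylene bonded to the other bridgehead, C7. Each bridgehead carries one hydrogen. The other two bridges are the drawn double bonds C11-C10 and C2-C8, so each bridgehead stands next to two alkene carbons: C7 next to C11 and C8, C4 next to C10 and C2. The drawing holds no formal charge. The ether oxygen is separated from C3 by one methylene, and none of the changing bonds touches it.

Now the two sides of the arrow. On the right stand an alkene that still carries the methoxymethyl group on C3, and the ring `[cH:7]1[cH:11][cH:10][cH:4][cH:2][cH:8]1`. The carbons of that ring are C7, C11, C10, C4, C2 and C8, and these six already form a closed six-membered ring in the reactant. What has to leave that ring is the saturated bridge. Two bonds break, C7-C9 and C4-C3, and none forms. C3-C9 rises to a double bond, the alkene of the product. Within the ring, C7-C11, C7-C8, C10-C4 and C4-C2 gain double-bond character, and the drawn double bonds C11-C10 and C2-C8 end as bonds of the product ring. Read backwards, the step is a Diels-Alder addition of the alkene across C7 and C4 of the product ring, so the step asked about is the reverse of that addition.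

That leaves the height of the barrier.

Energies are electronic, at B3LYP-D3(BJ)/def2-SVP; the barrier is counted from the minimum at the reactant end of the path; each number in a solvent rests on single points at the gas-phase geometries and is set against the gas phase; 0.5 kcal/mol or less counts as about the same. The calculation gives this step a barrier of 26.8 kcal/mol in the gas phase. In acetonitrile the conductor-like model lowers the barrier by 0.4 kcal/mol and SMD lowers it by 0.2 kcal/mol: both count as about the same as in the gas phase. In toluene the conductor-like model lowers the barrier by 0.2 kcal/mol and SMD leaves it unchanged to the tenth of a kcal/mol: both count as about the same as in the gas phase. Between the two solvents in the conductor-like model the barrier differs by 0.2 kcal/mol, which counts as about the same. By charge is meant the IAO charge. The labelled atoms are the six ring carbons C7, C11, C10, C4, C2 and C8 and the bridge carbons C3 and C9: C7-C9 and C4-C3 break, C3-C9 rises to a double bond, C7-C11, C7-C8, C10-C4 and C4-C2 gain double-bond character, and C11-C10 and C2-C8 become bonds of the product ring. At the transition state the labelled atoms bear about as much charge, signs aside, as at the reactant end of the path. Take 100 steps computed alike whose labelled atoms bear about as much charge, signs aside, at the transition state: acetonitrile in the conductor-like model lowers the barrier in 48 of them, leaves it about the same in 35 and raises it in 17; this step is among the 35 with about the same barrier; in SMD acetonitrile leaves this step's barrier about the same.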